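The forecaster could see the drawing and the bonds that change, and it could see no number from the calculation. The drawing on the board is `C1CCC([C:1](=[CH2:8])[CH2:2][O:5][C:7]#[N:9])C1>>C1CCC([C:1]([CH2:8][N:9]=[C:7]=[O:5])=[CH2:2])C1`.

The step drawn here, read from left to right, is a [3,3]-sigmatropic rearrangement of an allylic cyanate or thiocyanate to an isocyanate or isothiocyanate.

We read the drawing slowly. C1 carries the cyclopentyl group and a double bond to the methylene end C8. C1 is also joined to C2, a methylene bound to O5, and O5 is bound to C7, which is triply bound to N9. In the product N9-C8 forms and O5-C2 breaks. C1-C2 rises to a double bond and C1-C8 drops to a single bond. C7-O5 rises to a double bond, while N9-C7 goes from triple to double as drawn.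

The forecaster pictured a closed loop of six atoms with the electrons moving around it. It reasoned that charge would hardly separate and that no radical would form. The forecaster judged the cyclopentyl group to have a small effect on the barrier. It expected nitrogen to reach the unsubstituted methylene end easily. The forecaster concluded that the barrier should stay moderate, and it guessed a value for it. It reasoned that the cumulated isocyanate unit should be considerably more stable than the cyanate. The step should therefore release free energy, and the transition state should sit early. It expected the breaking carbon-oxygen bond to be only modestly stretched and the forming carbon-nitrogen bond to be still quite long, and it guessed a length for each.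

Now we turn to the computed structures. The calculation locates a saddle point with a single imaginary frequency of 301i cm-1, and the path runs in one stage.

We begin with the bond that breaks, which has O5-C2 at 1.47 Å at the reactant end of the path. The saddle point has O5-C2 at 2.02 Å at the transition state. The forecast of 1.95 Å for O5-C2 was 0.07 Å too short, which counts as a hit.

Across the ring, the finished product has N9-C8 at 1.45 Å at the product end of the path. At the saddle point we find N9-C8 at 2.45 Å at the transition state. The forecast of 2.25 Å for N9-C8 was 0.20 Å too short.

Lengths are one measure, and we want the electrons as well. A word on the scale: the charges are IAO charges and the bond orders are of Wiberg's kind, in the IAO basis, at B3LYP-D3(BJ)/def2-SVP.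

On the two bonds at the ends of the ring, the calculation has N9-C8 with a bond order of 0.18 at the transition state and O5-C2 with a bond order of 0.36. In the three-carbon part we read C2-C1 with a bond order of 1.36 and C1-C8 with a bond order of 1.55. In the cyanate part we read C7-O5 with a bond order of 1.51 and N9-C7 with a bond order of 2.39.

For the heteroatoms, O5 has a charge of -0.29 e on O5 at the reactant end of the path and a charge of -0.38 e on O5 at the transition state. On the nitrogen side we write down a charge of -0.32 e on N9 at the reactant end of the path and a charge of -0.40 e on N9 at the transition state.

How far has each bond come? O5-C2 has made 58% of its change in bond order, and N9-C8 has made 18% of its change in bond order. On average the two forming and breaking bonds stand at 38% of their change in bond order, and the structure has a synchronicity of 0.48 at the transition state. Turning to the motion over the saddle point, of the stretching of the two forming and breaking bonds in the imaginary mode, O5-C2 makes up 57%. As for the sequence along the path, along the path O5-C2 changes before N9-C8. The blind forecast that the transition state would be early holds: the saddle point is early.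

That leaves the energies for the board. Unless something else is named, an energy here is a free energy (harmonic, 1 M) at ωB97M-V/def2-TZVP on geometries from B3LYP-D3(BJ)/def2-SVP in the gas phase and a barrier is counted from the reactant at its lowest located minimum. Between the two ends of the step the calculation places a -28.2 kcal/mol reaction energy between the reactant and the product, each at its lowest located minimum, in free energy (harmonic, 1 M) at ωB97M-V/def2-TZVP//B3LYP-D3(BJ)/def2-SVP in the gas phase.

For the climb itself, one set of structures, the saddle point and the minima on both sides as optimised at B3LYP-D3(BJ)/def2-SVP, gives a barrier in free energy (harmonic, 1 M) above the reactant at its lowest located minimum in the gas phase of 14.2 kcal/mol at B3LYP-D3(BJ)/def2-SVP, 11.9 kcal/mol at B3LYP-D3(BJ)/def2-TZVP, 21.1 kcal/mol at M06-2X/def2-TZVP, 20.5 kcal/mol at ωB97X-D/def2-SVP and 18.4 kcal/mol at ωB97M-V/def2-TZVP. The blind forecast of 22.0 kcal/mol for the barrier in free energy (harmonic, 1 M) above the reactant at its lowest located minimum at ωB97M-V/def2-TZVP//B3LYP-D3(BJ)/def2-SVP in the gas phase was 3.6 kcal/mol too high.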